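Given `C[Se@@:3]([CH2:6][C:4](c1ccccc1)=[CH2:7])=[O:2]>>C[Se:3][O:2][CH2:7][C:4](c1ccccc1)=[CH2:6]`, with C7-O2 to be made and C6-Se3 to be broken, what becomes of each reacting atom, and what barrier does the calculation give for this step? As drawn, from left to right, this step is a [2,3]-sigmatropic rearrangement of an allylic sulfoxide or selenoxide (the Mislow-Evans type).

The reactant, `[CH2:7]=[C:4]([CH2:6][Se@:3](C)=[O:2])c1ccccc1`, is an open-chain selenoxide with no formal charges as drawn. Se3 carries three groups: a methyl group, O2 through a double bond, and the methylene carbon C6. The drawing also gives Se3 a defined configuration. C6 is joined to C4, and C4 carries a phenyl group and a double bond to the terminal methylene carbon C7. The three carbons C6, C4 and C7 make up the allyl unit, with its one substituent, the phenyl group, on the middle carbon C4 and only hydrogens on the two ends. The methyl group stays on Se3 and the phenyl group stays on C4 on both sides of the arrow.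

Five atoms react: Se3, O2, C7, C4 and C6. One bond forms, C7-O2, and one breaks, C6-Se3. In the same step C4-C6 rises to a double bond, C7-C4 drops to a single bond and Se3-O2 drops to a single bond. At the saddle point these five atoms form a ring of five atoms. In the product, `[CH2:6]=[C:4]([CH2:7][O:2][Se:3]C)c1ccccc1`, O2 bridges Se3 and C7, C6 is the new terminal methylene carbon on a double bond to C4, and Se3 bears the methyl group and O2 as its two groups.

Gas phase, electronic energies, barriers from the reactant at its lowest located minimum; the geometries come from B3LYP-D3(BJ)/def2-SVP. The barrier of this step: 17.5 kcal/mol at M06-2X/def2-TZVP; 17.6 kcal/mol at ωB97M-V/def2-TZVP; the move, +0.1 kcal/mol. Of its class 63 steps are computed alike: for them that move has a median of +0.4 kcal/mol, and eight of ten lie between -0.3 kcal/mol and +1.0 kcal/mol: this step lies inside that span. A small median move, +0.4 kcal/mol: what counts on a next step of this class computed alike is the allowance, 0.7 kcal/mol around the barrier at M06-2X/def2-TZVP with the median added: it held in eight of ten or more of these steps. On this step itself 17.5 kcal/mol with the median added gives 17.9 kcal/mol, 0.3 kcal/mol from the 17.6 kcal/mol at ωB97M-V/def2-TZVP: within that allowance; taken as it is, the barrier at M06-2X/def2-TZVP misses that at ωB97M-V/def2-TZVP by 0.1 kcal/mol; this step is itself among the 63 steps counted.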